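`CO/[CH:8]=[CH:6]\[CH:1]=[CH2:3].N#C[C:9]#[CH:2]`

Look at C3-C9 and C8-C2, the two bonds that have to be made here, and ask what has to be broken: `CO/[CH:8]=[CH:6]\[CH:1]=[CH2:3].N#C[C:9]#[CH:2]>>CO[C@@H:8]1[CH:6]=[CH:1][CH2:3][C:9](C#N)=[CH:2]1`. The step drawn here, read from left to right, is a Diels-Alder reaction with an alkyne as the dienophile.

What are the two molecules on the left? The diene `[CH2:3]=[CH:1]/[CH:6]=[CH:8]\OC` is a chain of four carbons, C8, C6, C1 and C3, with the double bonds C6-C8 and C3-C1 joined by the single bond C1-C6. C3 is its methylene end, and C8 carries a methoxy group and one hydrogen. The alkyne `[CH:2]#[C:9]C#N` has the triple bond C9-C2: C9 carries a cyano group, and C2 carries one hydrogen. And on the right? The product `CO[C@@H:8]1[CH:6]=[CH:1][CH2:3][C:9](C#N)=[CH:2]1` is a ring of six carbons, closed by the new bonds C3-C9 and C8-C2. What has to be broken, then? Nothing breaks outright. C6-C8 drops to a single bond, C3-C1 drops to a single bond, and C1-C6 rises to a double bond. C9-C2, triple on the left, is a double bond on the right. In the product, C8 has four different neighbours, the methoxy oxygen, a hydrogen, C6 and C2, and the drawing fixes its configuration.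

Both levels are run on one set of geometries, from B3LYP-D3(BJ)/def2-SVP; all energies are electronic energies in the gas phase; reaction energies are differences between the separate, relaxed molecules of the two sides. From M06-2X/def2-TZVP to ωB97M-V/def2-TZVP this step's reaction energy goes from -59.9 kcal/mol to -63.2 kcal/mol, a shift of -3.3 kcal/mol. For this class (393 counted steps), the median shift is -3.6 kcal/mol and eight of ten fall between -4.7 kcal/mol and -2.4 kcal/mol; this step, one of those counted, lies inside that span. As to a further step of the class, the class's rule gives that step's reaction energy at ωB97M-V/def2-TZVP as the one at M06-2X/def2-TZVP less 3.6 kcal/mol; 1.2 kcal/mol is the margin, as far as that span reaches from the median; it is the shift's spread that the margin measures: how near either level comes to the true value is another matter. For this step the rule yields -59.9 kcal/mol less 3.6 kcal/mol, that is -63.5 kcal/mol; at ωB97M-V/def2-TZVP the calculation gives -63.2 kcal/mol, 0.3 kcal/mol away, inside the margin; if the 3.6 kcal/mol is left out, the gap comes to 3.3 kcal/mol.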